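`CO[Si](OC)(OC)[C:1](=[CH2:5])[CH2:7][Se@@:4](C)=[O:6]`

Start with what is drawn. C1 carries the trimethoxysilyl group and is bonded to two carbons: the alkene end C5 and the methylene C7. C7 is bonded to Se4, and Se4 carries a methyl group and the doubly bonded oxygen O6.

The step in question: `CO[Si](OC)(OC)[C:1](=[CH2:5])[CH2:7][Se@@:4](C)=[O:6]>>CO[Si](OC)(OC)[C:1]([CH2:5][O:6][Se:4]C)=[CH2:7]`.

The step drawn here, read from left to right, is a [2,3]-sigmatropic rearrangement of an allylic sulfoxide or selenoxide (the Mislow-Evans type).

Bookkeeping from the drawing: C5-O6 forms and C7-Se4 breaks. C1-C7 rises to a double bond, C5-C1 drops to a single bond, and Se4-O6 drops to a single bond. At the transition state the reacting atoms form a ring of five atoms.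

What would one guess from the structures alone? The forecaster reasoned that the carbon-selenium bond was long and weak and that the selenium-oxygen bond was easily loosened. The forecaster expected a facile step through a well-organized five-membered transition state. For the overall energy, the forecaster argued that a weak carbon-selenium bond and a semipolar selenium-oxygen bond would be traded for a strong carbon-oxygen bond and a selenium-oxygen single bond. It concluded that this exchange should be favorable and that the product should lie below the reactant.

Now for the height of the climb. Energies are given in electronic energy at ωB97M-V/def2-TZVP//B3LYP-D3(BJ)/def2-SVP in the gas phase and a barrier is counted from the reactant at its lowest located minimum, unless something else is named. The calculation gives a barrier of 17.0 kcal/mol above the reactant at its lowest located minimum, in electronic energy at ωB97M-V/def2-TZVP//B3LYP-D3(BJ)/def2-SVP in the gas phase. The blind forecast of 12.0 kcal/mol for the barrier in electronic energy above the reactant at its lowest located minimum at ωB97M-V/def2-TZVP//B3LYP-D3(BJ)/def2-SVP in the gas phase proved 5.0 kcal/mol too low.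

Next, the same saddle point in other kinds of energy. Zero-point energy comes in with a barrier of 16.2 kcal/mol above the reactant at its lowest located minimum, in electronic energy with zero-point energy at ωB97M-V/def2-TZVP//B3LYP-D3(BJ)/def2-SVP in the gas phase. Enthalpy is next, with a barrier of 16.1 kcal/mol above the reactant at its lowest located minimum, in enthalpy at ωB97M-V/def2-TZVP//B3LYP-D3(BJ)/def2-SVP in the gas phase. Free energy brings a barrier of 15.2 kcal/mol above the reactant at its lowest located minimum, in free energy (harmonic, 1 atm) at ωB97M-V/def2-TZVP//B3LYP-D3(BJ)/def2-SVP in the gas phase. The low modes get their own treatment in a barrier of 15.9 kcal/mol above the reactant at its lowest located minimum, in free energy (low modes after Grimme, 1 atm) at ωB97M-V/def2-TZVP//B3LYP-D3(BJ)/def2-SVP in the gas phase. The standard state of a free energy for dissolved species is the reference concentration at which each species is counted. With the molar standard state the free energies come to a barrier of 15.2 kcal/mol above the reactant at its lowest located minimum, in free energy (harmonic, 1 M) at ωB97M-V/def2-TZVP//B3LYP-D3(BJ)/def2-SVP in the gas phase and a barrier of 15.9 kcal/mol above the reactant at its lowest located minimum, in free energy (low modes after Grimme, 1 M) at ωB97M-V/def2-TZVP//B3LYP-D3(BJ)/def2-SVP in the gas phase.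

Now the same geometries at other levels. On the geometries optimised at B3LYP-D3(BJ)/def2-SVP, the saddle point's and those of the minima on both sides, the barrier in electronic energy above the reactant at its lowest located minimum in the gas phase comes to 11.3 kcal/mol at B3LYP-D3(BJ)/def2-SVP, 14.2 kcal/mol at PBE0-D3(BJ)/def2-TZVP, 17.8 kcal/mol at ωB97X-D/def2-TZVP and 17.0 kcal/mol at ωB97M-V/def2-TZVP. Set against the geometry's own level, going from B3LYP-D3(BJ)/def2-SVP to PBE0-D3(BJ)/def2-TZVP//B3LYP-D3(BJ)/def2-SVP, in electronic energy in the gas phase, raises the barrier, counted from the reactant at its lowest located minimum, by 2.9 kcal/mol. Likewise, going from B3LYP-D3(BJ)/def2-SVP to ωB97X-D/def2-TZVP//B3LYP-D3(BJ)/def2-SVP, in electronic energy in the gas phase, raises the barrier, counted from the reactant at its lowest located minimum, by 6.5 kcal/mol.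

Last note to self: where the step leads. The path ends with a reaction energy of -12.7 kcal/mol between the minima at the two ends of the path, in electronic energy at ωB97M-V/def2-TZVP//B3LYP-D3(BJ)/def2-SVP in the gas phase. The two species have a reaction energy of -12.7 kcal/mol between the reactant and the product, each at its lowest located minimum, in electronic energy at ωB97M-V/def2-TZVP//B3LYP-D3(BJ)/def2-SVP in the gas phase. The geometry level has a reaction energy of -15.5 kcal/mol between the minima at the two ends of the path, in electronic energy at B3LYP-D3(BJ)/def2-SVP in the gas phase. The blind forecast of -18.0 kcal/mol for the reaction energy in electronic energy between the reactant and the product, each at its lowest located minimum at ωB97M-V/def2-TZVP//B3LYP-D3(BJ)/def2-SVP in the gas phase proved 5.3 kcal/mol too low.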